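Let's read the groups at the reacting atoms straight off the drawing: `C=CC[N+:1](=[CH2:7])[O-:2].C/[CH:5]=[CH:9]/C=O>>C=CC[N:1]1[CH2:7][C@@H:5](C)[C@H:9](C=O)[O:2]1`. The step drawn here, read from left to right, is a 1,3-dipolar cycloaddition of a nitrone to an alkene. What does the left side hold? In the nitrone, N1 carries an allyl group and the formal positive charge, O2 carries the formal negative charge, and C7 is a methylene end, doubly bonded to N1. In the alkene, C5 carries a methyl group and C9 carries a formyl group, with a double bond between these two carbons. Which bonds change? C7-C5 forms, joining the methylene end to the methyl-bearing carbon, and O2-C9 forms, joining the oxygen to the formyl-bearing carbon. C7-N1 drops to a single bond, and C5-C9 drops to a single bond as well. What is new on the right? You now see a neutral ring of five atoms, in which C5 bears its methyl group and one hydrogen, and C9 bears its formyl group, one hydrogen and O2. In this class two molecules meet at the saddle point; its barriers here are measured from the separated molecules, at B3LYP-D3(BJ)/def2-SVP, gas phase, on that level's own geometries and harmonic frequencies. No vibration is ever at rest; what all of them keep at absolute zero is the zero-point energy, and its change enters the barrier. This step's barrier goes from 3.6 kcal/mol in electronic energy to 5.5 kcal/mol with zero-point energy: by +1.9 kcal/mol. Among 319 steps of this class the correction runs from +1.2 kcal/mol to +1.9 kcal/mol in four cases of five, with +1.6 kcal/mol as its median; the step told here lies at the upper end of that range. To estimate a further step of this class, add 1.6 kcal/mol to its electronic barrier and expect to be within 0.4 kcal/mol, as for at least four in five counted steps. Tried on this step: 3.6 kcal/mol and 1.6 kcal/mol add up to 5.2 kcal/mol; the calculation gives 5.5 kcal/mol: 0.3 kcal/mol off, inside the margin.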